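The bonds to be made and broken in `Fc1ccccc1[C:10]#[N+:9][CH-:6][C:5]1=[C:1]([CH3:8])CCC1>>Fc1ccccc1/[CH:10]=[N:9]/[CH:6]=[C:5]1/CCC[C:1]1=[CH2:8]` are H8-C10, which forms, and H8-C8, which breaks. The step drawn here, read from left to right, is a [1,6] shift of hydrogen from a methyl group, cis to the dipole on the far carbon of the vinyl group, to the nitrile carbon of a C-vinyl nitrile ylide, giving a 2-azatriene. H8 is one of the three hydrogens of the methyl carbon C8, and C8 stands on C1. C1 is doubly bonded to C5 in a five-membered carbocycle, and the three remaining ring atoms are methylene groups. C5 carries C6, a carbon with one hydrogen and a formal negative charge. C6 is bonded to N9, which bears a formal positive charge, and a triple bond joins N9 to the nitrile carbon. That carbon, C10, holds no hydrogen in the ylide; its other neighbour is a phenyl ring with fluorine at the position next to the point of attachment. The atoms C8, C1, C5, C6, N9 and C10 make up an open chain, with H8 on one end and the bare nitrile carbon on the other. In the product, C8-C1 rises to a double bond, and C8 becomes a methylene end with two hydrogens on the ring. C1-C5 drops to a single bond. C5-C6 rises to a double bond, which leaves the ring at C5. The triple bond to nitrogen is drawn as a double bond, and the former nitrile carbon carries one hydrogen beside its aryl ring. The product is a neutral molecule, and its three double bonds alternate with single bonds along the chain. No structure was relaxed in a solvent model: each such model acts on the gas-phase geometries as they are; every barrier is taken from the reactant at its lowest located minimum; all barriers rest on electronic energies from B3LYP-D3(BJ)/def2-SVP. This step's barrier is 14.9 kcal/mol in the gas phase and 15.8 kcal/mol in a conductor-like polarizable continuum model of acetonitrile; the shift with the change of medium is +0.9 kcal/mol. Among the steps counted for the class, 166 in all, the same change of medium shifts the barrier by +1.2 kcal/mol in the median, and by +0.8 kcal/mol to +1.5 kcal/mol in eight of ten; this step is one of the counted; it lies within that span. For a further step that belongs to this class, add 1.2 kcal/mol to its barrier in the gas phase to estimate the one in the conductor-like model of acetonitrile; that estimate has a margin of 0.4 kcal/mol, the span's greatest distance from the median; no error of a continuum model is in that margin, only the spread of the shift. Worked through for this step, 14.9 kcal/mol plus 1.2 kcal/mol equals 16.1 kcal/mol; computed in the conductor-like model of acetonitrile, the barrier is 15.8 kcal/mol; the two lie 0.3 kcal/mol apart, inside the margin; with nothing added the gap would be 0.9 kcal/mol.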